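I look at the drawings first. `O=[C:2]1[CH2:5][C:8](c2cc(F)cc(F)c2)=[C:9](Cl)[CH2:3][O:7]1` and `CO[C:8]1=[C:9](Cl)[CH2:3][O:7][C:2](=O)[CH2:5]1` are the same ring of six atoms with one group changed. In both, C2 carries the carbonyl oxygen and sits between O7 and C5. O7 is tied to C3, C3 to C9, and C9 bears the chlorine. C9 is double-bonded to C8. The changed group stands on C8: a 3,5-difluorophenyl group in one member, a methoxy group in the other. That puts the change on a reacting atom.

I write out what must happen. C5-C2 breaks. C3-O7 breaks. O7-C2 rises to a double bond, and carbon dioxide leaves. C5-C8 rises to a double bond, C9-C3 rises to a double bond, and C8-C9 drops to a single bond. A diene remains, with the group on C8 and the chlorine on C9.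

What should the group do? The forecaster reasoned that C3-O7 would stretch ahead of C5-C2. It reasoned that positive charge would then gather on C8. A methoxy group on C8 should stabilize that charge strongly. The 3,5-difluorophenyl group should gain little, and its pull should mildly disfavor the charge. The forecaster also expected a somewhat more favorable push from the product side for the methoxy member. It concluded that the methoxy member would have the lower barrier. It expected a clear gap between the two barriers, and it reasoned that the charge separation would be only partial.

Barriers are counted from the reactant at its lowest located minimum; unless something else is named they are given in electronic energy, in the gas phase, at ωB97M-V/def2-TZVP//B3LYP-D3(BJ)/def2-SVP. The blind forecast that the methoxy member would have the lower barrier holds: the barrier in electronic energy above the reactant at its lowest located minimum at ωB97M-V/def2-TZVP//B3LYP-D3(BJ)/def2-SVP in the gas phase for the 3,5-difluorophenyl member, 46.1 kcal/mol, is higher than that for the methoxy member, 35.8 kcal/mol. On the size of the gap, the blind forecast of 3.0 kcal/mol for the gap by which the methoxy member would lie below the other, both barriers taken in electronic energy above the reactant at its lowest located minimum at ωB97M-V/def2-TZVP//B3LYP-D3(BJ)/def2-SVP in the gas phase, came out 7.3 kcal/mol too small. From member to member, the barrier in electronic energy above the reactant at its lowest located minimum at ωB97M-V/def2-TZVP//B3LYP-D3(BJ)/def2-SVP in the gas phase of the 3,5-difluorophenyl member lies 10.3 kcal/mol above that of the methoxy member.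

I go to the transition states. Bond orders are Wiberg bond orders in the IAO basis, at B3LYP-D3(BJ)/def2-SVP. C5 is bonded to C8. The next bond to ask about is C5-C2. C5-C2 at the transition state of the methoxy member, 1.68 Å, is shorter than that bond at the transition state of the 3,5-difluorophenyl member, 1.74 Å. Then I take C3-O7, on the other side of the ring. The two members are about the same in the C3-O7 distance and the mean share of their change in bond order that the two breaking bonds have made, all at the transition state. The two pairs of distances stand at 1.74 Å for C5-C2 and 2.21 Å for C3-O7 at the transition state of the 3,5-difluorophenyl member and 1.68 Å for C5-C2 and 2.19 Å for C3-O7 at the transition state of the methoxy member.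

Which bond has come further in each? C3-O7 is further along than C5-C2 at the transition state of the 3,5-difluorophenyl member. C3-O7 is further along than C5-C2 at the transition state of the methoxy member. How evenly do the two bonds change? The synchronicity at the transition state of the methoxy member, 0.53, is smaller than that at the transition state of the 3,5-difluorophenyl member, 0.64. Where does the saddle point sit on the path? The transition state is central in both members.

Where does the step end? The reaction energy in electronic energy between the separate, relaxed molecules of the two sides at ωB97M-V/def2-TZVP//B3LYP-D3(BJ)/def2-SVP in the gas phase for the 3,5-difluorophenyl member, 1.0 kcal/mol, is higher than that for the methoxy member, -3.0 kcal/mol. One more pair of barriers remains. The barrier in electronic energy above the reactant at its lowest located minimum at B3LYP-D3(BJ)/def2-SVP in the gas phase for the methoxy member, 32.5 kcal/mol, is lower than that for the 3,5-difluorophenyl member, 40.1 kcal/mol.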